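What can be read off the drawing before any number is asked for? `s1c(Nc2cc(C)ccc2)nc(-c2ccncc2)c1[CH:9]=[O:8].c1(C)cc(c(N2[C:7]N3C(CCC3)=N2)c(C)c1)C.CO>>c1(C)cc(c(c(C)c1)-[n+]1[c:7]([C@H:9](c2sc(Nc3cc(ccc3)C)nc2-c2ccncc2)[O-:8])n2CCCc2n1)C.CO`. In the substrate, C9 is a formyl carbon double-bonded to O8. It sits on a thiazole ring carbon, next to the ring sulfur and to the ring carbon that carries a pyridyl group, and an arylamino group stands on the ring carbon between sulfur and nitrogen. In the mesityltriazolylidene, C7 is the ring carbon with no substituent, set between the nitrogen bearing the mesityl group and the nitrogen shared with the fused ring. What happens here is an addition of an N-heterocyclic carbene to an aldehyde, with methanol beside the oxygen. The bond C9-C7 forms and C9-O8 falls to a single bond. In the product as drawn, O8 carries a formal negative charge and the nitrogen bearing the mesityl group a formal positive one.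

What would the structures alone lead one to expect? The forecaster saw the drawings, the bonds that change, the method and the questions, and no number. The forecaster reasoned that the aldehyde would be only moderately electrophilic because the anilino nitrogen should push electron density through the ring toward the formyl group. The carbene was expected to be strongly nucleophilic, but its twisted mesityl group should shield C7. In the gas phase, charge separation should be poorly rewarded, so the adduct should lie fairly high. The forecaster reasoned that tightening the partners at the saddle point would cost entropy and would add to the free energy barrier. The forecaster also reasoned that the poorly stabilised adduct should make the transition state somewhat product-like, while the strongly nucleophilic carbene should keep it from being very tight.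

How long is the forming bond at the saddle point? The optimised transition state shows a C9-C7 distance of 2.11 Å. The product has C9-C7 of length 1.54 Å at the product end of the path. The blind forecast of 2.05 Å for C9-C7 at the saddle point turned out 0.06 Å too short.

A length alone describes one bond, and a second kind of number is needed here: the bond orders are Wiberg's, from GFN2-xTB. What has to be known next is the state of both changing bonds at the saddle point. The optimised structure carries a bond order of 0.35 for C9-C7 in the transition structure beside a bond order of 1.58 for C9-O8.

How high is that saddle point? The measure is gas-phase free energy (298 K, 1 atm, Grimme's treatment of low modes), from the reactant-side minimum; in that minimum the molecules form a single complex. Structures and energies rest on OrbMol v2, a neural network potential. The potential was trained to match ωB97M-V/def2-TZVPD. A small network taught on like steps at the potential's target DFT level adjusted the electronic energies and left the geometries unchanged. The calculation arrives at a barrier that comes to 5.2 kcal/mol. The blind forecast of 13.0 kcal/mol for the barrier proved 7.8 kcal/mol too high. One arrangement and conformer of the partners was followed, and a lower one is not ruled out.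

And where does the step finish? Computed for it is an energy change of -6.2 kcal/mol between the path's two minima, the products lying together as one complex. At this level, and measured from the reactant complex, the adduct lies lower than the forecaster expected. A hydrogen bond that is not drawn joins a hydroxyl hydrogen of the methanol to O8 at all three points. The thermal terms were taken from the potential without the correction.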